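`CC(C)/[CH:4]=[S+:3]/[O-:1].Fc1cccc([CH:8]=[CH2:6])c1>>CC(C)[C@@H:4]1[S:3][O:1][C@H:8](c2cccc(F)c2)[CH2:6]1`

`CC(C)/[CH:4]=[S+:3]/[O-:1].C1CC1[CH:8]=[CH2:6]>>CC(C)[C@@H:4]1[S:3][O:1][C@H:8](C2CC2)[CH2:6]1`

The two reactions shown share their class: either one, taken from left to right as drawn, is a 1,3-dipolar cycloaddition of a sulfine (a thiocarbonyl oxide) to an alkene.

The single change between the two drawings is the group on C8: a 3-fluorophenyl group in the 3-fluorophenyl member, a cyclopropyl group in the cyclopropyl member. The left-hand side of each reaction holds two molecules. One is the sulfine, in which C4 carries an isopropyl group and one hydrogen and is double-bonded to S3; S3 bears a formal positive charge and O1 a formal negative charge. The other is an alkene with a double bond between C8, which carries the varied group, and the terminal methylene carbon C6. The right-hand side of each reaction holds one uncharged molecule, a five-membered ring made up of O1, S3, C4, C6 and C8. Two bonds are new on that side: C4-C6 and O1-C8. C4-S3 drops to a single bond, and C6-C8 drops to a single bond. On the left-hand side the varied group stands directly on the alkene carbon C8. On the right-hand side it stands on the same atom, now a ring carbon bonded to O1 and C6. C8 is thus an atom whose bonds change, on both sides and in both members. The fluorine of the 3-fluorophenyl group stands further off, on the ring of that group, at the third position counted from the carbon bonded to C8.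

Reactants and products keep the structures optimised at B3LYP-D3(BJ)/def2-SVP, where their harmonic frequencies are computed as well; for both members the reaction energy is taken between the separate, relaxed molecules of the two sides, right-hand side less left-hand side; which member has the lower, that is the more negative, reaction energy is said only for differences above 1.0 kcal/mol; the reaction energies compared come from the single level B3LYP-D3(BJ)/def2-SVP, for the gas phase; each free energy is that of ideal gases at 1 atm and 298.15 K; both reactions join two molecules into one; the entropy lost with the free motion of two molecules enters only the free energy, with a plus sign.

In electronic energy the reaction energy of the 3-fluorophenyl member is -43.3 kcal/mol and that of the cyclopropyl member -45.9 kcal/mol: the cyclopropyl member is lower in reaction energy by 2.6 kcal/mol.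

In free energy the 3-fluorophenyl member shows a reaction energy of -25.5 kcal/mol, the cyclopropyl member one of -27.5 kcal/mol, so that the cyclopropyl member lies 2.0 kcal/mol lower.

The difference, the cyclopropyl member's reaction energy less the 3-fluorophenyl member's, is itself a reaction energy: that of a formal exchange, the cyclopropyl member's reaction run forwards and the 3-fluorophenyl member's run backwards.

The step from electronic energy to free energy changes the reaction energy of the 3-fluorophenyl member by +17.8 kcal/mol and that of the cyclopropyl member by +18.4 kcal/mol; that takes the difference from -2.6 kcal/mol to -2.0 kcal/mol: a change of 0.6 kcal/mol.

From 376 reactions of this class 480 pairs were formed and counted: this change of the kind of energy shifts a reaction energy by 18.6 kcal/mol and the difference within a pair by 0.5 kcal/mol, median sizes; in eight pairs out of ten the difference changes by at most 1.0 kcal/mol; ranking is possible in electronic energy for 374 pairs: in free energy the ranking comes out the same in 337, opposite in none, too close to call in 37; this pair was itself counted.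

If a further pair from the class is to be judged, carry the difference in electronic energy over unchanged; eight times out of ten the difference in free energy lies within 1.0 kcal/mol of that; the lower member stays the lower in 337 of 374 pairs that can be ranked; single reaction energies are shifted at least twice as much, 18.6 kcal/mol against 0.5 kcal/mol in the median; what is measured is the change of the kind of energy, not the error of the harmonic treatment.

This pair's own difference changes by 0.6 kcal/mol between the two settings, within the rule's 1.0 kcal/mol; and the cyclopropyl member keeps the lower reaction energy from electronic energy to free energy.

How often such an estimate holds was counted on some computed cases of the class; for further cases it may hold less often.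

Oxidised sulfur needs a larger basis than def2-SVP. On the same geometries the more reliable ωB97M-V/def2-TZVP gives electronic reaction energies of -36.0 kcal/mol for the 3-fluorophenyl member and -37.3 kcal/mol for the cyclopropyl member. In free energy, by the same corrections as above, they become -18.2 kcal/mol for the 3-fluorophenyl member and -18.9 kcal/mol for the cyclopropyl member, so there the two reaction energies are too close to rank.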